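At the reactant end of the path, all the drawn bonds of the bicyclic starting material stand intact. The step reads `COC(=O)[C:6]1=[CH:5][C@H:2]2C[C@@H](OC)[C@@H:8]1[O:3][C:4]2=O>>COC(=O)[C:6]1=[CH:8][C@H](OC)C[CH:2]=[CH:5]1.O=[C:4]=[O:3]`. The step drawn here, read from left to right, is a retro-Diels-Alder loss of carbon dioxide from the bicyclic adduct of a 2-pyrone and an alkene.

In the reactant, a six-membered carbocycle runs through C6, C5, C2, a methylene carbon, the carbon that bears the methoxy group, and C8. C6 carries the ester group and is joined to C5 by the ring's one double bond. C2 and C8 are the bridgeheads: a two-atom bridge links them, with O3 on C8 and the carbonyl carbon C4 on C2, and O3 is bonded to C4.

The drawing says which bonds must go: C2-C4 and C8-O3 break, and C4 leaves with O3 and its carbonyl oxygen as carbon dioxide. C2-C5 rises to a double bond, as does C6-C8; O3-C4 rises to a double bond, and C5-C6 drops to a single bond. This leaves a six-membered ring with two double bonds, with the ester group on C6 and the methoxy group still in place. What the drawing leaves open is the course of these changes along the path.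

Two conventions apply from here on. What follows is electronic energy at B3LYP-D3(BJ)/def2-SVP in the gas phase wherever nothing else is named, with each barrier counted from the minimum at the reactant end of the path. Bond orders are Wiberg bond orders in the IAO basis and charges are IAO charges.

The bonds to watch are C2-C4 and C8-O3, the two that break. In the calculation, at 2% of the stretch of the path in which the bonds change the electronic energy at B3LYP-D3(BJ)/def2-SVP in the gas phase is 11.0 kcal/mol above the minimum at the reactant end of the path, with C2-C4 at 1.54 Å (bond order 0.91), C8-O3 at 1.60 Å (0.83).

Where does the transition state lie? The transition state lies at 51% of the stretch of the path in which the bonds change. How high is the barrier at that point? The path carries a barrier of 34.5 kcal/mol in electronic energy above the minimum at the reactant end of the path at B3LYP-D3(BJ)/def2-SVP in the gas phase. Beside it stands a barrier of 40.4 kcal/mol in electronic energy above the minimum at the reactant end of the path at ωB97M-V/def2-TZVP//B3LYP-D3(BJ)/def2-SVP in the gas phase.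

Which of the two breaking bonds has moved further at the transition state? At the transition state, C2-C4 is less advanced than C8-O3. Do C8-O3 and C2-C4 change together or one after the other? Along the path C8-O3 changes before C2-C4. At what point of the stretch does each of them reach the middle of its change? C8-O3 reaches half of its change at 39% of the stretch of the path in which the bonds change, and C2-C4 reaches half of its change at 56% of that stretch. How does the transition state rate by the progress of the bonds? Judged by how far the bond changes have come at the transition state, 55% on average (under 40% early, over 60% late), the transition state is central; the per cent of the stretch says where it lies on the way, which is another measure. The path has a single stage.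

Attention returns to the atoms O3 and C4, which make up carbon dioxide with the carbonyl oxygen, and to C2 and C8, the bridgeheads they are bonded to in the reactant. Then, at 96% of the stretch of the path in which the bonds change the electronic energy at B3LYP-D3(BJ)/def2-SVP in the gas phase is 15.5 kcal/mol above the minimum at the reactant end of the path, with C2-C4 at 2.39 Å (bond order 0.08), C8-O3 at 2.42 Å (0.03). At 96% of that stretch the path is not yet at its end: the energy there lies 20.4 kcal/mol above the minimum at the product end of the path. The step as a whole has a reaction energy in electronic energy between the minima at the two ends of the path at B3LYP-D3(BJ)/def2-SVP in the gas phase that comes to -4.9 kcal/mol.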